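The azide `N#Cc1cccc([N:5]=[N+:2]=[N-:1])c1` bears on N5 a benzene ring with a cyano group meta to that nitrogen, and N1 is its terminal nitrogen. The alkyne `c1cc([C:6]#[CH:9])co1` carries a furan ring on C6 and a hydrogen on C9. The reaction as drawn is `N#Cc1cccc([N:5]=[N+:2]=[N-:1])c1.c1cc([C:6]#[CH:9])co1>>N#Cc1cccc(-[n:5]2[n:2][n:1][c:6](-c3ccoc3)[cH:9]2)c1`. Two bonds form, N5-C9 and N1-C6. The product holds a five-membered ring of three nitrogens and two carbons. The step drawn here, read from left to right, is a 1,3-dipolar cycloaddition of an azide to an alkyne.

The forecaster reasoned that the cyano group should lower the orbital energies of the azide a little. It thought that the furan ring should make the alkyne mildly electron rich. From that pairing one would expect a barrier slightly under that of the unsubstituted parent reaction. The forecaster expected the reaction to release energy because two pi bonds and the weak azide framework would give way to a triazole ring with two new sigma bonds.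

How high is the barrier? For the numbers that follow, energies are given in electronic energy at ωB97M-V/def2-TZVP//B3LYP-D3(BJ)/def2-SVP in the gas phase and a barrier is counted from the separated molecules, unless something else is named. The calculation gives a 19.9 kcal/mol barrier in electronic energy above the separated molecules at ωB97M-V/def2-TZVP//B3LYP-D3(BJ)/def2-SVP in the gas phase. The blind forecast of 24.0 kcal/mol for the barrier in electronic energy above the separated molecules at ωB97M-V/def2-TZVP//B3LYP-D3(BJ)/def2-SVP in the gas phase turned out 4.1 kcal/mol too high.

Zero-point energy is the energy of vibration that a molecule retains in its lowest vibrational state. With that term the climb becomes a 20.4 kcal/mol barrier in electronic energy with zero-point energy above the separated molecules at ωB97M-V/def2-TZVP//B3LYP-D3(BJ)/def2-SVP in the gas phase. Going from electronic energy to electronic energy with zero-point energy at B3LYP-D3(BJ)/def2-SVP in the gas phase moves the barrier, counted from the separated molecules, by 0.5 kcal/mol: the two values count as about the same. The next kind of energy yields a 20.2 kcal/mol barrier in enthalpy above the separated molecules at ωB97M-V/def2-TZVP//B3LYP-D3(BJ)/def2-SVP in the gas phase. Next comes a 32.2 kcal/mol barrier in free energy (harmonic, 1 atm) above the separated molecules at ωB97M-V/def2-TZVP//B3LYP-D3(BJ)/def2-SVP in the gas phase. Its counterpart at the other standard state is a 30.3 kcal/mol barrier in free energy (harmonic, 1 M) above the separated molecules at ωB97M-V/def2-TZVP//B3LYP-D3(BJ)/def2-SVP in the gas phase. A separate treatment of the low modes leads to a 33.9 kcal/mol barrier in free energy (low modes after Grimme, 1 atm) above the separated molecules at ωB97M-V/def2-TZVP//B3LYP-D3(BJ)/def2-SVP in the gas phase. Its partner at the other standard state is a 32.0 kcal/mol barrier in free energy (low modes after Grimme, 1 M) above the separated molecules at ωB97M-V/def2-TZVP//B3LYP-D3(BJ)/def2-SVP in the gas phase. Going from electronic energy to free energy (low modes after Grimme, 1 M) at B3LYP-D3(BJ)/def2-SVP in the gas phase raises the barrier, counted from the separated molecules, by 12.1 kcal/mol.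

Turning to the level of theory, with the saddle point and the minima on both sides kept as optimised at B3LYP-D3(BJ)/def2-SVP, the barrier in electronic energy above the separated molecules in the gas phase comes to 14.0 kcal/mol at B3LYP-D3(BJ)/def2-SVP, 12.6 kcal/mol at B3LYP-D3(BJ)/6-31G(d), 16.9 kcal/mol at PBE0-D3(BJ)/def2-TZVP, 22.1 kcal/mol at ωB97X-D/def2-TZVP and 19.9 kcal/mol at ωB97M-V/def2-TZVP. Taking each in turn, from B3LYP-D3(BJ)/def2-SVP to B3LYP-D3(BJ)/6-31G(d)//B3LYP-D3(BJ)/def2-SVP the barrier, counted from the separated molecules, falls by 1.4 kcal/mol; both barriers are in electronic energy in the gas phase. Next, from B3LYP-D3(BJ)/def2-SVP to PBE0-D3(BJ)/def2-TZVP//B3LYP-D3(BJ)/def2-SVP the barrier, counted from the separated molecules, rises by 2.9 kcal/mol; both barriers are in electronic energy in the gas phase. Finally, from B3LYP-D3(BJ)/def2-SVP to ωB97X-D/def2-TZVP//B3LYP-D3(BJ)/def2-SVP the barrier, counted from the separated molecules, rises by 8.1 kcal/mol; both barriers are in electronic energy in the gas phase.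

Solvent comes in last. Going from the gas phase to a conductor-like polarizable continuum model of acetonitrile at B3LYP-D3(BJ)/def2-SVP, in electronic energy, raises the barrier, counted from the separated molecules, by 1.9 kcal/mol. With the second model of that solvent, going from the gas phase to the SMD (solvation model based on density) continuum model of acetonitrile at B3LYP-D3(BJ)/def2-SVP, in electronic energy, moves the barrier, counted from the separated molecules, by 0.7 kcal/mol: the two values count as about the same. For the other solvent, going from the gas phase to a conductor-like polarizable continuum model of toluene at B3LYP-D3(BJ)/def2-SVP, in electronic energy, raises the barrier, counted from the separated molecules, by 1.1 kcal/mol. In the same way, going from the gas phase to the SMD (solvation model based on density) continuum model of toluene at B3LYP-D3(BJ)/def2-SVP, in electronic energy, moves the barrier, counted from the separated molecules, by 0.2 kcal/mol: the two values count as about the same.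

The step ends with a reaction energy of -71.4 kcal/mol in electronic energy between the separate, relaxed molecules of the two sides at ωB97M-V/def2-TZVP//B3LYP-D3(BJ)/def2-SVP in the gas phase. The blind forecast of -60.0 kcal/mol for the reaction energy in electronic energy between the separate, relaxed molecules of the two sides at ωB97M-V/def2-TZVP//B3LYP-D3(BJ)/def2-SVP in the gas phase turned out 11.4 kcal/mol too high. The path shows a reaction energy of -62.2 kcal/mol in electronic energy between the minima at the two ends of the path at B3LYP-D3(BJ)/def2-SVP in the gas phase. The path also shows a reaction energy of -64.4 kcal/mol in electronic energy between the minima at the two ends of the path at ωB97M-V/def2-TZVP//B3LYP-D3(BJ)/def2-SVP in the gas phase.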